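Read the groups straight off the drawing of `COC(=O)[CH:7]=[N+:9]=[N-:3].COC[C:8](C)=[S:1]>>COC[C@@:8]1(C)[N:3]=[N:9][C@@H:7](C(=O)OC)[S:1]1`: C7 bears one hydrogen and a methyl ester group, and C8 bears a methyl group and a methoxymethyl group. As drawn, from left to right, this step is a 1,3-dipolar cycloaddition of a diazo compound to a thiocarbonyl group.

The diazo compound is methyl diazoacetate, `COC(=O)[CH:7]=[N+:9]=[N-:3]`, with a chain of three atoms, C7, N9 and N3, and the carbonyl carbon of the ester attached at the C7 end. N9, in the middle, carries the formal positive charge, and N3, at the end of the chain, carries the formal negative charge. C7 is joined to N9 by a double bond, and N9 is joined to N3 by another. The second molecule, `COC[C:8](C)=[S:1]`, has a carbon-sulfur double bond, S1-C8, and C8 bears no hydrogen. The oxygen of its methoxymethyl group stands one carbon away from C8.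

Two bonds form: C7-S1 joins the carbon end of the diazo chain to sulfur, and N3-C8 joins the nitrogen end to the thiocarbonyl carbon. C7-N9 drops to a single bond, and S1-C8 drops to a single bond. N9-N3 is drawn as a double bond on both sides of the arrow. Nothing leaves, and both nitrogens stay in the one product, `COC[C@@:8]1(C)[N:3]=[N:9][C@@H:7](C(=O)OC)[S:1]1`. That product holds a new ring of five atoms and carries no formal charges. C7 now bears sulfur, N9, hydrogen and the ester group, while C8 bears sulfur, N3, the methyl group and the methoxymethyl group. Both carbons are drawn as stereocentres.

Electronic energies in the gas phase, barriers from the separated molecules; both levels on geometries from B3LYP-D3(BJ)/def2-SVP. Between B3LYP-D3(BJ)/def2-SVP and B3LYP-D3(BJ)/def2-TZVP this step's barrier moves by +3.8 kcal/mol: from 4.8 kcal/mol to 8.6 kcal/mol. The 30 steps of its class computed alike show +2.9 kcal/mol in the median for that change, eight of ten between +1.9 kcal/mol and +3.8 kcal/mol: this step lies at the upper edge of that span. Add the class's median to a barrier at B3LYP-D3(BJ)/def2-SVP: in eight of ten or more of these steps the sum lay within 1.0 kcal/mol of the barrier at B3LYP-D3(BJ)/def2-TZVP; on a next step of the class allow for as much. This step's own sum, 7.7 kcal/mol, misses its barrier at B3LYP-D3(BJ)/def2-TZVP by 0.9 kcal/mol: within the allowance; with nothing added the two barriers lie 3.8 kcal/mol apart; this step is one of the 30 steps counted.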